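Student: If I put a methyl group on the imine carbon in place of its hydrogen, what does that do to the barrier of this ring closure?

Begin with the drawn structures. The methyl member is `[H]/[N:6]=[C:7](\C)[C:8](C)(O)[OH:2]>>C[C:7]1([OH:2])[NH:6][C:8]1(C)O`, and the hydrogen member is `[H]/[N:6]=[CH:7]/[C:8](C)(O)[OH:2]>>C[C:8]1(O)[NH:6][CH:7]1[OH:2]`. In both reactants N6 is doubly bonded to C7, and C7 is bonded to C8, a carbon that bears a methyl group and two hydroxyl groups, one of them O2. In both products N6, C7 and C8 make a three-membered ring. Between the two pictures C8-N6 forms, C7-O2 forms and C8-O2 breaks. The one group that varies stands on C7 itself, an atom that receives a new bond to oxygen and sits next to both N6 and C8.

What would one say from the structures alone? The forecaster reasoned that C7 would carry some positive character at the saddle point, and that a methyl group would soften it by donation. Against that, the forecaster argued that a methylated imine carbon should be a poorer acceptor for the incoming oxygen. It reasoned further that the product would have two fully substituted carbons side by side in a small ring, and that this compression should be felt in the bridged saddle point as well. The forecaster concluded that these costs would outweigh the donation, so that the hydrogen member should have the lower barrier. The gap was expected to be moderate, since the forecaster thought that the donation would offset a part of the costs.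

A word on conventions comes next: what follows is electronic energy at B3LYP-D3/TZVP in the gas phase wherever nothing else is named, with each barrier counted from the reactant as the data set optimised it on its own. The energies are the RGD1 data set's own, at B3LYP-D3/TZVP; the set assigned each saddle point to its reaction with a trained classifier and reports no path followed from any of them at a DFT level; bond orders and charges are ours, at B3LYP-D3(BJ)/def2-SVP on the data set's geometries. On which member has which barrier: the blind forecast that the hydrogen member would have the lower barrier holds: the barrier in electronic energy at B3LYP-D3/TZVP in the gas phase (above the reactant as the data set optimised it on its own) for the methyl member, 69.8 kcal/mol, is higher than that for the hydrogen member, 65.1 kcal/mol. As for the size of the gap, the blind forecast of 2.5 kcal/mol for the gap by which the hydrogen member would lie below the other, both barriers taken in electronic energy at B3LYP-D3/TZVP in the gas phase (above the reactant as the data set optimised it on its own), came out 2.2 kcal/mol too small. Stated from one member to the other, the barrier in electronic energy at B3LYP-D3/TZVP in the gas phase (above the reactant as the data set optimised it on its own) of the methyl member lies 4.7 kcal/mol above that of the hydrogen member.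

Now look at each saddle point, where the reacting atoms form a ring of four atoms. For what comes next, the charges are IAO charges and the bond orders are of Wiberg's kind, in the IAO basis, at B3LYP-D3(BJ)/def2-SVP on the data set's geometries. The varied group stands on C7, and the bond to ask about is C7-O2, set beside the oxygen's old bond. In the optimised structure, C8-O2 at the transition state of the methyl member, 2.24 Å, is longer than C7-O2, 1.69 Å, and at the transition state of the methyl member, C8-O2 is further along than C7-O2. For the other member, C7-O2 at the transition state of the hydrogen member, 1.67 Å, is shorter than C8-O2, 2.23 Å, and at the transition state of the hydrogen member, C7-O2 is less advanced than C8-O2. Then the ring-closing bond: the calculation finds C8-N6 at 2.25 Å at the transition state of the methyl member, where C7-O2 is further along than C8-N6 at the transition state of the methyl member. Its counterpart has C8-N6 at 2.28 Å at the transition state of the hydrogen member, and at the transition state of the hydrogen member, C7-O2 is further along than C8-N6. On the position of the saddle point, the transition state is central in both members. Side by side, the two members are about the same in the C7-O2 distance, the C8-O2 distance, the charge on C8, the charge on O2 and the charge on N6, all at the transition state. The carbon that bears the varied group stands apart: the charge on C7 at the transition state of the hydrogen member, 0.14 e, is more negative than that at the transition state of the methyl member, 0.28 e. By this measure of charge, the forecaster's guess that the methyl group would soften the positive character on C7 does not hold. Finally the product side: the reaction energy in electronic energy at B3LYP-D3/TZVP in the gas phase (between the molecules of the two sides, each as the data set optimised it on its own) for the methyl member, 21.7 kcal/mol, is higher than that for the hydrogen member, 19.3 kcal/mol.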